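`c1[c:7](cc(cc1C(F)(F)F)C(=O)Nc1c(Cl)nccc1)[N:2]([C:5]([CH2:6][Cl:3])=[O:1])[CH2:8][c:4]1ccc(cc1F)C(OC)=O`

A: On the carbonyl carbon C5 sit the oxygen O1 and the chloromethyl arm C6-Cl3, and on N2 sit the benzylic carbon C8 and the ring carbon C7 of an aryl group.

B: Here it is: `c1[c:7](cc(cc1C(F)(F)F)C(=O)Nc1c(Cl)nccc1)[N:2]([C:5]([CH2:6][Cl:3])=[O:1])[CH2:8][c:4]1ccc(cc1F)C(OC)=O`

A: No bond forms or breaks: this is a rotation around the carbon-nitrogen bond of an N-aryl amide.

B: The ring on C8, reached through C4, has a fluorine beside C4 and a methyl ester opposite it. The ring on C7 carries a trifluoromethyl group and an amide leading to a chlorine-bearing pyridine.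

A: The neural network potential OrbMol v2 produced the coordinates and energies.

B: The drawing leaves questions open. Which group of N2 faces O1, and does that change? What happens to the bond C5-N2 and to the shape at N2 on the way? Do the neighbouring bonds stay still? What does the passage cost?

A: At the outset C8 stands on the side of O1, and at the finish C7 does. The torsion O1-C5-N2-C8 passes from about 0° through 67° at the top to about 175°. The dihedral angle O1-C5-N2-C7 passes from about 180° through -79° at the top to about 0°.

B: And at the top?

A: At the top C8 and C7 straddle the carbonyl plane and lean toward O1. At the top C5-N2 comes to 1.44 Å; it is 1.37 Å at the outset and 1.37 Å at the finish. The angle sum at N2 goes from 360° at the outset to about 350° at the top and to 360° at the finish.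

B: What do the benzylic carbon and the chloromethyl arm do meanwhile?

A: C8-N2 turns as well on the way. The torsion angle C4-C8-N2-C5 passes from about -135° at the outset to -76° at the top and to about -120° at the finish. A turn about C5-C6 comes with the motion. The dihedral angle N2-C5-C6-Cl3 moves from about 70° at the outset to -51° at the top and to about -65° at the finish. C5-C6 is 1.52 Å at the outset, 1.51 Å at the top and 1.52 Å at the finish.

B: The potential was trained to match ωB97M-V in def2-TZVPD. What, then, are the energies?

A: The zero is the starting form, with gas-phase electronic energy, unless noted. The passage has a barrier of 16.9 kcal/mol in electronic energy. The path was followed from one initial conformer.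

B: Where does the step end?

A: The step ends 1.0 kcal/mol above its start in electronic energy. The profile gives 15.9 kcal/mol in electronic energy for the reverse step.

B: And in free energy?

A: The crossing carries a free energy barrier of 17.0 kcal/mol at 298 K (low modes treated after Grimme). In free energy at 298 K the end lies at 1.6 kcal/mol against the start. Only one of the two ways over the top was followed.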